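`C[S@@:6](=O)[O:4][CH2:3][C:5](C(=O)C(F)(F)F)=[CH2:7]`

A methyl group and a doubly bonded oxygen sit on the sulfur S6, and a trifluoroacetyl group sits on the alkene carbon C5, in the reaction `C[S@@:6](=O)[O:4][CH2:3][C:5](C(=O)C(F)(F)F)=[CH2:7]>>C[S@:6](=O)([CH2:7][C:5](C(=O)C(F)(F)F)=[CH2:3])=[O:4]`.

The step drawn here, read from left to right, is a [2,3] rearrangement of an allyl sulfinate to an allyl sulfone.

What is joined to what in the reactant? S6 is bonded to O4, O4 to the methylene carbon C3, and C3 to C5. C5 is doubly bonded to the terminal methylene carbon C7.

What is joined to what in the product? S6 is bonded to C7 and carries two doubly bonded oxygens, one of them O4. C7 is now a methylene carbon that links S6 to C5, and C3 is the terminal methylene carbon, doubly bonded to C5.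

Which bonds change? C7-S6 forms and C3-O4 breaks. In the same step C5-C3 rises to a double bond, C7-C5 drops to a single bond, and O4-S6 rises to a double bond.

What do the reacting atoms form at the saddle point? S6, O4, C3, C5 and C7 form a ring of five atoms.

Every structure stays as optimised in the gas phase; a solvent model changes the energy alone; each barrier stands above the reactant at its lowest located minimum; all barriers rest on electronic energies from B3LYP-D3(BJ)/def2-SVP. This step's barrier is 27.2 kcal/mol in a conductor-like polarizable continuum model of acetonitrile and 27.1 kcal/mol in the SMD (solvation model based on density) continuum model of acetonitrile; the shift with the change of model is -0.1 kcal/mol. Looking at all 96 counted steps of this class, the shift of the barrier has +0.5 kcal/mol as its median and +0.3 kcal/mol to +0.9 kcal/mol as the span of eight in ten; this step is one of the counted; it lies below that span. If a further step of this class is in question, the estimate of the barrier in the SMD model of acetonitrile is the value in the conductor-like model of acetonitrile plus 0.5 kcal/mol, plus or minus 0.4 kcal/mol, the span's greatest distance from the median; no error of a continuum model is in that margin, only the spread of the shift; the margin of this class is larger than half of its median shift (0.4 kcal/mol against 0.5 kcal/mol): in eight of ten counted steps the barrier shifts the same way, by +0.3 kcal/mol at one end and +0.9 kcal/mol at the other. Worked through for this step, 27.2 kcal/mol plus 0.5 kcal/mol equals 27.7 kcal/mol; in the SMD model of acetonitrile the calculation finds 27.1 kcal/mol, a distance of 0.6 kcal/mol, outside the margin; with nothing added the gap would be 0.1 kcal/mol: on this step the rule does worse than leaving the barrier as it is. A basis as small as def2-SVP describes oxidised sulfur poorly. On the same geometries the more reliable ωB97M-V/def2-TZVP puts this step's gas-phase barrier 4.2 kcal/mol lower than B3LYP-D3(BJ)/def2-SVP does.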